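`C[N+:1]([B-:8](Cl)(Cl)[CH2:7][CH:3]=[CH2:9])=[CH2:5]>>C[N:1]([B:8](Cl)Cl)[CH2:5][CH2:9][CH:3]=[CH2:7]`

`CC(C)(C)[N+:1]([B-:8](Cl)(Cl)[CH2:7][CH:3]=[CH2:9])=[CH2:5]>>CC(C)(C)[N:1]([B:8](Cl)Cl)[CH2:5][CH2:9][CH:3]=[CH2:7]`

The two reactions shown share their class: either one, taken from left to right as drawn, is a transfer of the allyl group from boron to the imine carbon within the adduct of an allylborane with an imine, over a ring of six, giving an aminoborane.

The single change between the two structures is the group on N1: a methyl group in the methyl member, a tert-butyl group in the tert-butyl member. On the left-hand side of each reaction stands one molecule in which N1 bears a positive formal charge and is doubly bonded to the methylene carbon C5. N1 is also bonded to B8, which bears a negative formal charge, two chlorine atoms and a three-carbon chain running from C7 through C3 to C9, with its double bond between C3 and C9. On the right-hand side stands one molecule without formal charges: N1 is singly bonded to C5 and to B8, B8 holds the two chlorine atoms and no carbon, and C5 carries a chain running through C9 and C3 to the terminal methylene carbon C7. In both members C9-C5 is a new bond on the right-hand side, and C7-B8 is gone. C3-C7 rises to a double bond, C9-C3 drops to a single bond, and N1-C5 drops to a single bond. On each side the changed group sits on N1, an atom whose bond to C5 changes, and next to C5 and B8; C7 and C9 lie further off.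

The same structures, those optimised in the gas phase, are used in both media; the level B3LYP-D3(BJ)/def2-SVP and electronic energy are common to the four reaction energies; right-hand side less left-hand side, taken between the reactant and the product, each at its lowest located minimum: that is either member's reaction energy; lower means more negative or less positive, and a lower member is named only where the two differ by more than 1.0 kcal/mol.

In the gas phase the methyl member shows a reaction energy of -22.3 kcal/mol, the tert-butyl member one of -19.5 kcal/mol; the methyl member's reaction energy is the lower of the two, by 2.8 kcal/mol.

The methyl member has a reaction energy of -16.1 kcal/mol in a conductor-like polarizable continuum model of acetonitrile, the tert-butyl member one of -13.8 kcal/mol: the methyl member is lower in reaction energy by 2.3 kcal/mol.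

Subtracting the methyl member's reaction energy from the tert-butyl member's gives the energy of a formal exchange: the tert-butyl member's reaction forwards, the methyl member's backwards.

On going from the gas phase to the conductor-like model of acetonitrile the reaction energy of the methyl member shifts by +6.2 kcal/mol, the one of the tert-butyl member by +5.7 kcal/mol; the difference between the two changes by 0.5 kcal/mol, from +2.8 kcal/mol to +2.3 kcal/mol.

The count for this class covers 182 pairs built from 134 reactions: signs aside, the median is 5.5 kcal/mol for a reaction energy's shift and 0.6 kcal/mol for a difference's change, and 1.2 kcal/mol bounds the change in eight pairs out of ten; for the 102 pairs that can be ranked in the gas phase, the ranking in the conductor-like model of acetonitrile is the same in 86, reversed in none and too close to call in 16; this pair was itself counted for the class.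

If a pair is a new one of this class, carry the difference in the gas phase over unchanged; eight times out of ten the difference in the conductor-like model of acetonitrile lies within 1.2 kcal/mol of that; in 86 of the 102 ranked pairs the lower member stays the same; for a single reaction energy the median shift is 5.5 kcal/mol: at least twice a difference's 0.6 kcal/mol; agreement between the two settings is counted; the accuracy of the continuum model is a separate matter.

In this pair the difference changes by 0.5 kcal/mol, within the rule's 1.2 kcal/mol; the ranking is the same both times: the methyl member lies lower in the gas phase and in the conductor-like model of acetonitrile.

How often such an estimate holds was counted on some computed cases of the class; for further cases it may hold less often.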